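Two bonds have to break in `C[c:7]1[n:3][n:5][n:9](-c2cccc(-c3ccccc3Cl)c2)[n:4]1>>C[C:7]#[N+:4][N-:9]c1cccc(-c2ccccc2Cl)c1.[N:3]#[N:5]`: C7-N3 and N9-N5. As drawn, from left to right, this step is a loss of dinitrogen from a 2,5-disubstituted tetrazole to a nitrile imine.

Every bond in the products joins atoms that are already neighbours in the reactant, so nothing new has to be made between atoms that start apart. The reactant has one five-membered ring of four nitrogens and one carbon. Going round it, the atoms run C7, N3, N5, N9, N4 and back to C7. C7 is the one ring carbon and carries a methyl group. N9 carries the aryl group, while N3, N5 and N4 carry no substituent. That aryl group is a benzene ring joined to N9 through one carbon. At the meta position to that carbon sits a second benzene ring, and this second ring has a chlorine on the carbon next to the link between the two rings. All four bonds that change lie inside the five-membered ring, and the aryl group stands outside it.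

With C7-N3 and N9-N5 cut, N3 and N5 leave the ring as one unit, still bonded to each other. That unit is dinitrogen, `[N:3]#[N:5]`, in which N3-N5 is a triple bond. The other product, `C[C:7]#[N+:4][N-:9]c1cccc(-c2ccccc2Cl)c1`, is an open chain. In it, C7-N4 is a triple bond, C7 bears the methyl group, N4 bears a positive formal charge, and N9 bears a negative formal charge along with the aryl group.

Counted from the reactant at its lowest located minimum: electronic energies, gas phase, geometries from B3LYP-D3(BJ)/def2-SVP throughout. This step's barrier reads 45.3 kcal/mol at M06-2X/def2-TZVP and 46.6 kcal/mol at ωB97M-V/def2-TZVP, a move by +1.3 kcal/mol. Among the 171 steps of its class computed alike the median move is +1.3 kcal/mol; between +0.7 kcal/mol and +1.8 kcal/mol lie eight of ten: this step lies inside that span. A next step of this class computed alike: its barrier at M06-2X/def2-TZVP plus the class's median, give or take 0.6 kcal/mol, is what to expect at ωB97M-V/def2-TZVP: it held in eight of ten or more of these steps. On this step itself 45.3 kcal/mol with the median added gives 46.6 kcal/mol, 0.0 kcal/mol from the 46.6 kcal/mol at ωB97M-V/def2-TZVP: within that allowance; taken as it is, the barrier at M06-2X/def2-TZVP misses that at ωB97M-V/def2-TZVP by 1.3 kcal/mol; this step is one of the 171 steps counted.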